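The forecaster could see the drawn structures, the list of changing bonds, the level and the medium; no length, bond order or energy of the calculation was available to it. The reactant is `C/[C:6]([C:7](N)=O)=[C:2](\O)[CH3:9]`, a tetrasubstituted enol. C2 bears a hydroxyl group and the methyl carbon C9, and C6 bears a methyl group and the amide carbon C7. The products are `N[C:7](=O)[CH3:9]` and `C[C:6]#[C:2]O`. Set side by side, the drawings show that C9-C7 forms, that C9-C2 breaks and that C7-C6 breaks. C2 and C6, drawn with a double bond in the reactant, are drawn with a triple bond in the second product. The four reacting atoms C9, C2, C6 and C7 form a ring of four atoms at the transition state.

The forecaster reasoned that a methyl carbon bridging two carbons in such a ring could not keep good overlap with both of them at once. It thought that the amide carbon would be poorly placed to accept a new bond while giving up an old one. Donation from the hydroxyl group and the amide nitrogen was expected to help only slightly. The forecaster judged the products to be less stable than the reactant, because the conjugation of amide and alkene would be lost. From these points the forecaster concluded that the barrier should be very large and that the transition state should be late. Both partial bonds to the migrating carbon were expected to be long, and the forming one was expected to be slightly the longer of the two.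

The geometry of the saddle point comes next. The calculation gives lengths of 1.82 Å for C9-C7 and 2.21 Å for C9-C2 and 1.59 Å for C7-C6 at the transition state. On the two bonds to the migrating carbon: C9-C7 at the transition state, 1.82 Å, is shorter than C9-C2, 2.21 Å.

For the electronic picture a convention is needed: charges are IAO charges and bond orders are Wiberg bond orders in the IAO basis, at B3LYP-D3(BJ)/def2-SVP on the data set's geometries. The calculation gives a bond order of 0.61 for C9-C7 at the transition state, a bond order of 0.23 for C9-C2 and a bond order of 0.76 for C7-C6. The bond between the two carbons of the alkene shows a bond order of 1.93 for C2-C6. Expressed as shares of the change between reactant and products, C9-C7 has made 62% of its change in bond order, and C9-C2 has made 77% of its change in bond order. For the third bond, C7-C6 has made 22% of its change in bond order. Two statements on the relative positions can be made: at the transition state, C9-C7 is further along than C7-C6, and C9-C2 is further along than C7-C6 at the transition state. For the ring as a whole, on average the three forming and breaking bonds stand at 54% of their change in bond order at the transition state. The charges at the saddle point show C9 with a charge of -0.53 e and C7 with a charge of 0.43 e. The two remaining ring atoms are C2 with a charge of 0.28 e and C6 with a charge of -0.05 e.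

The energies need their convention as well: energies are given in electronic energy at B3LYP-D3/TZVP in the gas phase, unless something else is named, and a barrier is counted from the reactant as the data set optimised it on its own. The RGD1 data set reports no path followed from this saddle point at a DFT level; it assigned the saddle point to this reaction with a trained classifier; the energies, at B3LYP-D3/TZVP, are the set's own, and the bond orders and charges are ours, at B3LYP-D3(BJ)/def2-SVP on the set's geometries. For the forward direction the calculation gives a 125.5 kcal/mol barrier in electronic energy at B3LYP-D3/TZVP in the gas phase (above the reactant as the data set optimised it on its own). The balance of the two sides is a 48.0 kcal/mol reaction energy in electronic energy at B3LYP-D3/TZVP in the gas phase (between the molecules of the two sides, each as the data set optimised it on its own). For the back reaction the calculation gives a reverse barrier of 77.5 kcal/mol in electronic energy at B3LYP-D3/TZVP in the gas phase (above the separate products, each as the data set optimised it on its own).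

The verdicts can now be given item by item. On the barrier: the blind forecast of 85.0 kcal/mol for the barrier in electronic energy at B3LYP-D3/TZVP in the gas phase (above the reactant as the data set optimised it on its own) was 40.5 kcal/mol too low. On the forming bond: the blind forecast of 2.15 Å for C9-C7 at the transition state was 0.33 Å too long. On the breaking bond to the methyl carbon: the forecast of 2.05 Å for C9-C2 was 0.16 Å too short. On the position of the saddle point: the blind forecast that the transition state would be late does not hold: the saddle point is central.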